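`CC[S:2]([CH2:6][CH3:4])=[N:5]S(=O)(=O)c1cccc(F)c1`

Start with the three bonds that change as drawn, H4-N5, H4-C4 and C6-S2, and read them off the step: `CC[S:2]([CH2:6][CH3:4])=[N:5]S(=O)(=O)c1cccc(F)c1>>[CH2:4]=[CH2:6].CC[S:2][NH:5]S(=O)(=O)c1cccc(F)c1`. As drawn, from left to right, this step is a syn elimination of a sulfilimine over five centres, the nitrogen taking the beta hydrogen, giving an alkene and a sulfenamide.

What do you have on the left? One molecule, the sulfilimine `CC[S:2]([CH2:6][CH3:4])=[N:5]S(=O)(=O)c1cccc(F)c1`. Its sulfur, S2, is drawn with a double bond to nitrogen N5 and carries two ethyl groups. One of these groups holds the labelled carbons: C6 is its methylene carbon, bonded to S2, and C4 is its methyl carbon, which holds H4. Read along the chain and you meet H4, C4, C6, S2 and N5 in that order: these are the five centres. What sits on N5? A sulfonyl group, whose sulfur is joined to an aromatic ring with a fluorine meta to that sulfur.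

And on the right? Two molecules. One is ethene, `[CH2:4]=[CH2:6]`, built from C4 and C6, and here C4-C6 rises to a double bond. The other is the sulfenamide `CC[S:2][NH:5]S(=O)(=O)c1cccc(F)c1`, and it holds the new bond, H4-N5. Which bonds are gone? H4-C4 is lost from the methyl carbon of the left side, and C6-S2 is lost from the sulfur. The link between sulfur and nitrogen, drawn double on the left, is drawn single on the right.

Everything here is at B3LYP-D3(BJ)/def2-SVP in the gas phase, the geometries and harmonic frequencies too; throughout this class one molecule becomes two; both reaction energies are taken between the separate, relaxed molecules of the two sides, the reactant side's energy being taken off the product side's. For this step the calculation gives a reaction energy of 2.1 kcal/mol in electronic energy and of -0.7 kcal/mol with zero-point energy: its correction is -2.8 kcal/mol. Every vibration keeps some energy even at absolute zero, its zero-point energy, and the correction is the change of that energy; two molecules made from one have fewer vibrations together than the one had. For the 8,900 computed steps of whatever class in which one molecule becomes two, the largest with 27 non-hydrogen atoms, the middle one of the corrections is -3.7 kcal/mol; four in five stay between -5.0 kcal/mol and -2.4 kcal/mol; a step of an unknown class can go by the rule by the count of molecules: take 3.7 kcal/mol off its electronic reaction energy, with a margin of 1.3 kcal/mol. For the 95 steps counted in this class alone the correction has a median of -2.6 kcal/mol and spans -3.0 kcal/mol to -2.3 kcal/mol in four cases of five; this step lies inside that range. The class's own rule puts the reaction energy with zero-point energy of a further step of the class at its electronic reaction energy less 2.6 kcal/mol, margin 0.4 kcal/mol, that range's farthest reach from its median, which covers at least four in five of the counted steps; a margin here is on the correction alone, not on the reaction energy's own accuracy. The rule by the count of molecules, worked on this step, gives -1.6 kcal/mol where the calculation has -0.7 kcal/mol: 0.9 kcal/mol apart, inside that rule's margin of 1.3 kcal/mol. The class's rule yields 2.1 kcal/mol less 2.6 kcal/mol, that is -0.5 kcal/mol, and leaves 0.2 kcal/mol to the computed -0.7 kcal/mol: inside the class's margin of 0.4 kcal/mol; on this step the class's rule is the closer of the two. This step's electronic reaction energy is better taken from ωB97M-V/def2-TZVP, which on the same geometries gives +7.9 kcal/mol. With zero-point energy that makes +5.1 kcal/mol, which is uphill, not downhill.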